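`CC(=O)N/[C:7](=[CH:2]/[CH:9]=[CH2:4])[CH:8]=[CH2:6]`

Look at the bonds before anything else. C4-C6 forms, and that new bond joins the two methylene ends of the chain. Around it the double bonds are redrawn: C4-C9 drops to a single bond, C2-C7 drops to a single bond and C8-C6 drops to a single bond, while C9-C2 rises to a double bond and C7-C8 rises to a double bond. Written out with its labels, the step is `CC(=O)N/[C:7](=[CH:2]/[CH:9]=[CH2:4])[CH:8]=[CH2:6]>>CC(=O)N[C:7]1=[CH:8][CH2:6][CH2:4][CH:9]=[CH:2]1`.

What do you start from? The reactant `[CH2:4]=[CH:9]/[CH:2]=[C:7](\[CH:8]=[CH2:6])NC(C)=O` is an open chain of six carbon atoms with three double bonds, and the acetamide nitrogen is attached to C7. What do you end with? The product `CC(=O)N[C:7]1=[CH:8][CH2:6][CH2:4][CH:9]=[CH:2]1` has a six-membered ring with two double bonds left in it, and the nitrogen is still on C7. Does any atom leave or arrive? No: reactant and product have the same atoms, and only one bond is new.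

The saddle point and the minima on both sides were optimised at B3LYP-D3(BJ)/def2-SVP in the gas phase. Each other level named below is a single point on those geometries. Two questions are open now. How high is the barrier at the level of the geometries, and what does each of the other levels give for it?

You need a convention before you hear an energy: energies are given in electronic energy at B3LYP-D3(BJ)/def2-SVP in the gas phase, unless something else is named, and a barrier is counted from the reactant at its lowest located minimum.

Take the barriers one level after another. For the ring closure the calculation finds a barrier of 27.9 kcal/mol in electronic energy above the reactant at its lowest located minimum at B3LYP-D3(BJ)/def2-SVP in the gas phase. Next in the list comes a barrier of 28.9 kcal/mol in electronic energy above the reactant at its lowest located minimum at B3LYP/6-31G(d)//B3LYP-D3(BJ)/def2-SVP in the gas phase. The single point with the dispersion term gives a barrier of 27.3 kcal/mol in electronic energy above the reactant at its lowest located minimum at B3LYP-D3(BJ)/6-31G(d)//B3LYP-D3(BJ)/def2-SVP in the gas phase. Then you have a barrier of 28.5 kcal/mol in electronic energy above the reactant at its lowest located minimum at M06-2X/6-31G(d)//B3LYP-D3(BJ)/def2-SVP in the gas phase. The closing entry is a barrier of 26.5 kcal/mol in electronic energy above the reactant at its lowest located minimum at PBE0-D3(BJ)/def2-SVP//B3LYP-D3(BJ)/def2-SVP in the gas phase.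

And where does the ring lie against the open chain? The level of the geometries yields a -17.6 kcal/mol reaction energy in electronic energy between the separate, relaxed molecules of the two sides at B3LYP-D3(BJ)/def2-SVP in the gas phase. Two of the single points are worth noting beside it, namely a -21.7 kcal/mol reaction energy in electronic energy between the separate, relaxed molecules of the two sides at M06-2X/6-31G(d)//B3LYP-D3(BJ)/def2-SVP in the gas phase and a -23.2 kcal/mol reaction energy in electronic energy between the separate, relaxed molecules of the two sides at PBE0-D3(BJ)/def2-SVP//B3LYP-D3(BJ)/def2-SVP in the gas phase.

Now the shifts against the geometry's own level, in the same order. In electronic energy in the gas phase, the change from B3LYP-D3(BJ)/def2-SVP to B3LYP-D3(BJ)/6-31G(d)//B3LYP-D3(BJ)/def2-SVP moves the barrier, counted from the reactant at its lowest located minimum, by 0.6 kcal/mol, which counts as about the same. In electronic energy in the gas phase, the change from B3LYP-D3(BJ)/def2-SVP to M06-2X/6-31G(d)//B3LYP-D3(BJ)/def2-SVP moves the barrier, counted from the reactant at its lowest located minimum, by 0.6 kcal/mol, which counts as about the same. In electronic energy in the gas phase, the change from B3LYP-D3(BJ)/def2-SVP to PBE0-D3(BJ)/def2-SVP//B3LYP-D3(BJ)/def2-SVP lowers the barrier, counted from the reactant at its lowest located minimum, by 1.4 kcal/mol.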